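`[CH2:4]=[CH:2][CH:1]=[O:7].C1CO[CH:8]=[CH:9]C1>>C1CO[C@@H:8]2[O:7][CH:1]=[CH:2][CH2:4][C@@H:9]2C1`

`FC(F)(F)[C:1]([CH:2]=[CH2:4])=[O:7].C1CO[CH:8]=[CH:9]C1>>FC(F)(F)[C:1]1=[CH:2][CH2:4][C@H:9]2CCCO[C@H:8]2[O:7]1`

The two reactions drawn here belong to one class: read from left to right, each is a hetero-Diels-Alder reaction of a heterodiene with an alkene.

Same in both: the alkene partner `[CH:9]1=[CH:8]OCCC1`, a six-membered ring with one oxygen, whose double bond joins C8, the carbon bonded to that oxygen, to C9. The labels and the bond changes are the same as well. The heterodiene is the chain C4, C2, C1, O7, with a terminal methylene at C4 and a carbonyl carbon at C1. For the formyl member that is `[CH2:4]=[CH:2][CH:1]=[O:7]`; for the trifluoroacetyl member it is `[CH2:4]=[CH:2][C:1](=[O:7])C(F)(F)F`. Two bonds form: C4-C9 forms, and O7-C8 forms. C4-C2 drops to a single bond. C1-O7 drops to a single bond. C9-C8 drops to a single bond. C2-C1 rises to a double bond.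

The changed group is the one on C2: formyl in one member, trifluoroacetyl in the other. It contains the reacting atoms C1 and O7. Inside it, C1 carries a hydrogen in the formyl member and a trifluoromethyl group in the trifluoroacetyl member. C1 forms neither new bond; its neighbour O7 does.

The products are `[CH:2]1=[CH:1][O:7][C@H:8]2OCCC[C@H:9]2[CH2:4]1` and `FC(F)(F)[C:1]1=[CH:2][CH2:4][C@H:9]2CCCO[C@H:8]2[O:7]1`. Each has a new six-membered ring of O7, C1, C2, C4, C9 and C8, fused to the old ring along C9-C8, and C8 now carries two oxygens.

Every barrier below is an electronic energy at B3LYP-D3(BJ)/def2-SVP; two barriers that lie 1.0 kcal/mol or less apart count as too close to call; a barrier means, for both members, the height above the separated molecules; both media use one set of geometries, optimised in the gas phase. Each member's transition state is the exo one; the endo paths are not compared here.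

The barriers in the gas phase are 16.8 kcal/mol for the formyl member and 10.8 kcal/mol for the trifluoroacetyl member; between the two lies a gap of 6.0 kcal/mol, the trifluoroacetyl member being the lower.

For the formyl member the barrier in a conductor-like polarizable continuum model of toluene is 16.4 kcal/mol, for the trifluoroacetyl member it is 9.6 kcal/mol; the gap is 6.8 kcal/mol, and the lower barrier is the trifluoroacetyl member's.

The barriers move by -0.4 kcal/mol for the formyl member and by -1.2 kcal/mol for the trifluoroacetyl member between the gas phase and the conductor-like model of toluene; the gap, the trifluoroacetyl member's barrier less the formyl member's, goes from -6.0 kcal/mol to -6.8 kcal/mol: a move of 0.8 kcal/mol.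

For the 110 pairs counted in this class, which 138 reactions make up, the sizes of the moves have these medians: 0.5 kcal/mol for a barrier, 0.2 kcal/mol for a gap; for eight of ten gaps the move is 0.6 kcal/mol or less; among the 65 pairs with a called gap in the gas phase the order is the same in the conductor-like model of toluene for 63, the other way round for none and too close to call for 2; the count takes in this pair too.

When a further pair of the class is taken up, the gap in the conductor-like model of toluene is usually found within 0.6 kcal/mol of the gap in the gas phase; a barrier by itself moves by 0.5 kcal/mol in the median, at least twice as far as a gap (0.2 kcal/mol); what is counted is what the change of medium does to a pair's gap, not the error of the continuum model.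

Here the gap moves by 0.8 kcal/mol, which is beyond the allowance of 0.6 kcal/mol; the pair's order holds: the trifluoroacetyl member has the lower barrier in the gas phase and in the conductor-like model of toluene.

How often such an estimate holds was counted on some computed cases of the class; for further cases it may hold less often.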